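`Cc1nc(Nc2ccc(F)cc2)nc2c1[C:2](=[O:5])CC(C)(C)C2.[RuH2:6]<-1<-2(<-[C-]#[O+])<-[P](C(C)C)(C(C)C)CC[NH:4]1CC[P]2(C(C)C)C(C)C`

How high is the barrier when a ruthenium hydride delivers H6 to a ketone? The step is drawn here, with the ketone and the ruthenium complex as separate partners: `Cc1nc(Nc2ccc(F)cc2)nc2c1[C:2](=[O:5])CC(C)(C)C2.[RuH2:6]<-1<-2(<-[C-]#[O+])<-[P](C(C)C)(C(C)C)CC[NH:4]1CC[P]2(C(C)C)C(C)C>>Cc1nc(Nc2ccc(F)cc2)nc2c1[C@@H:2]([O-:5])CC(C)(C)C2.[RuH+:6]<-1<-2(<-[P](C(C)C)(CC[NH:4]1CC[P]2(C(C)C)C(C)C)C(C)C)<-[C-]#[O+]`. As drawn, the step is a hydride transfer from ruthenium to a carbonyl carbon, which gives an ion pair. The ketone C2-O5 belongs to a cyclohexanone ring fused to a pyrimidine, and the pyrimidine carries a methyl group and a fluoroanilino group. Both energies and geometries were taken from OrbMol v2 (a neural network potential). In the starting complex Ru6 bears carbon monoxide and an amine pincer with two diisopropylphosphino arms. Besides H6, a further hydride sits on Ru6. As the drawing has it, C2-H6 forms, and Ru6-H6 breaks. The two drawn molecules lie together as a single complex at the start.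

The forecaster was given the structures, the type of step, the method and a remark on the start, but no number. The forecaster reasoned that the hydrides, opposite each other on the metal, pushed strongly on one another, leaving H6 unusually hydridic and Ru6-H6 weak, while carbon monoxide kept the metal able to accept the loss of hydride and the phosphino arms added electron density. It judged that N4-H4, beside the departing hydride, probably already held O5 by a hydrogen bond in the first minimum, and it expected that bond to tighten as charge built on O5, stabilising the transition state and the ion pair. It rated the ketone as only moderately electrophilic: the electron-poor ring helped, but the anilino group donated through it, and the neighbouring methyl, the ring and the bulky isopropyl groups hindered approach to C2, and it therefore expected a modest barrier. It reasoned that separating charge costs energy in the gas phase, yet here the charges stayed in contact, with the alkoxide held by N4-H4 near the open site on Ru6 and, it mistakenly supposed, the ring delocalising some charge (in fact the saturated C2 blocks conjugation between O5 and the pyrimidine), and it expected a mildly uphill step. Because the step was uphill, it placed the transition state somewhat towards the end, though it judged that the strong hydride donor kept it fairly early, with C2-H6 still long and Ru6-H6 only somewhat stretched.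

OrbMol v2 approximates ωB97M-V/def2-TZVPD, and a small network trained at this level on like steps corrected its electronic energies. Zero-point energy is missing from the electronic energies, and a hydrogen moves in this step. Numbers mean gas-phase electronic energy, measured from the first minimum. The calculation returns a barrier that comes to 13.4 kcal/mol. A single arrangement and conformer of the partners was followed, and a lower one may exist. The second minimum sits 11.8 kcal/mol above the first. From there the step faces a barrier that comes to 1.6 kcal/mol for the way back. In one direction, forward or back, the barrier lies near the method's error. For the barrier the guess came to 11.0 kcal/mol, 2.4 kcal/mol too low. The guess for the end minus the start, 5.0 kcal/mol, lay 6.8 kcal/mol too low.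

Turning to the geometry, C2-H6 is 1.54 Å at the transition state, and Ru6-H6 is 1.77 Å at the saddle. For C2-H6 in the transition structure the forecast stood at 1.55 Å, 0.01 Å too long. The forecast of 1.87 Å for Ru6-H6 in the transition structure proved 0.10 Å too long. O5-C2 measures 1.27 Å at the saddle, and at the transition state Ru6-N4 is 2.18 Å. O5···H4 is 1.78 Å in the transition state, and at the saddle point N4-H4 comes to 1.04 Å. The angle Ru6-H6-C2 measures 144° in the transition structure, and the angle N4-H4-O5 measures 158° at the transition state. H4 stays on N4, and at the end it holds O5 in an ion pair, and its own move was not followed. At the end H6 still bridges to Ru6, a contact that is not drawn. No bond lengths are given for the start and the end, as too few were checked.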